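How far does the barrier of this step shift between two kinds of calculation, and what do I allow for on a next step of the same class?

Start with what is drawn at the reacting atoms: `O[C:5](O)=[NH:7].C=[C:1]=[CH:9][CH2:4]C>>C=[C:1](/[CH:9]=[CH:4]\C)[C:5](O)(O)[NH2:7]`. What is called its class here: steps of two public data sets, computed anew, whose bonds form, break and change in order between the same elements and in the same pattern as this one's.

In the left-hand molecule, the carbon C5 carries two hydroxyl groups and a double bond to N7, and N7 bears one hydrogen of its own. The right-hand molecule is an allene with a chain of five carbons. A terminal methylene group is double-bonded to C1, and C1 is double-bonded to C9. C1 is the central carbon of the allene and bears no hydrogen. C9 bears one hydrogen and is singly bonded to C4. C4 is a methylene carbon that bears a methyl group and two hydrogens, one of which is H4.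

Now the changes. Two bonds form and one breaks. C5-C1 forms, joining the two molecules carbon to carbon. C4-H4 breaks, and H4 ends on nitrogen, where N7-H4 forms. Three bonds change order as well: C5-N7 drops to a single bond, C1-C9 drops to a single bond, and C9-C4 rises to a double bond. At the saddle point the reacting atoms C5, N7, H4, C4, C9 and C1 form a ring of six atoms.

What is new in the product `C=[C:1](/[CH:9]=[CH:4]\C)[C:5]([NH2:7])(O)O` is the carbon-carbon link between the two molecules: C5 now bears two hydroxyl groups, an amino group and C1, and C1 bears a terminal methylene group and a propenyl chain.

The geometries come from B3LYP-D3(BJ)/def2-SVP; the barriers, electronic energies in the gas phase, count from the separated molecules. +1.3 kcal/mol: by so much this step's barrier moves from M06-2X/def2-TZVP, 45.6 kcal/mol, to ωB97M-V/def2-TZVP, 46.9 kcal/mol. Eight of ten of the 52 steps of its class computed alike show a move between +0.3 kcal/mol and +2.1 kcal/mol, with a median of +1.4 kcal/mol: this step lies inside that span. The barrier at M06-2X/def2-TZVP with the class's median added came within 1.1 kcal/mol of the barrier at ωB97M-V/def2-TZVP in eight of ten or more of these steps: allow for as much on a next step of the class. This step's own sum, 47.0 kcal/mol, misses its barrier at ωB97M-V/def2-TZVP by 0.1 kcal/mol: within the allowance; without the median added the miss is 1.3 kcal/mol; this step is itself among the 52 steps counted.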